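`[H]/N=C(/C[CH2:1][CH2:8][OH:5])[CH:9]=[O:2]`

A: The forecaster's first thought was of a closed loop of six atoms, O5, H5, O2, C9, C1 and C8, around which the electrons would shift in one go. The starting material is `[H]/N=C(\C=O)CCCO`, and the labelled reaction is `[H]/N=C(/C[CH2:1][CH2:8][OH:5])[CH:9]=[O:2]>>[O:5]=[CH2:8].[H]/N=C1/C[CH2:1][CH:9]1[OH:2]`.

B: Read the bonds off the drawing for me.

A: H5 leaves O5 and ends on the aldehyde oxygen O2. The C8-C1 bond breaks, which releases C8 and O5 as `C=O`. The C1-C9 bond forms, and the other product `[H]/N=C1/C[CH2:1][CH:9]1[OH:2]` is a four-membered carbon ring with the imine outside it and a hydroxyl group on C9.

B: What did the forecaster make of the cost?

A: The forecaster reasoned that two prices would have to be paid. It mistakenly thought that cleaving a strong carbon-carbon single bond would be repaid only by the new carbonyl group of the small fragment, when in fact the C1-C9 single bond also forms and that carbonyl group just replaces the one lost at C9. It also expected the closing of a small ring to weigh on the transition state already. The forecaster judged that the neighbouring imine might help a little at C9 and O2, but that this help would not remove the second price. The barrier was therefore expected to lie above that of ordinary shifts of this type.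

B: And the look of the saddle point?

A: The forecaster argued that the product side should lie above the reactant in energy, so that the transition state should come late. It expected C8-C1 to be stretched beyond a normal single bond, and it expected C1-C9 to be fairly short already.

B: Then to the calculation, geometry before energy. What is the forming carbon-carbon distance?

A: The optimised saddle point has C1-C9 measuring 2.21 Å at the transition state, against C1-C9 measuring 1.56 Å at the product end of the path. On that distance, the blind forecast of 2.02 Å for C1-C9 at the transition state was 0.19 Å too short.

B: And the bond to the departing fragment?

A: It starts with C8-C1 measuring 1.53 Å at the reactant end of the path, and the saddle point shows C8-C1 measuring 2.30 Å at the transition state. The forecast of 2.12 Å for C8-C1 was 0.18 Å too short.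

B: Where does the hydrogen sit?

A: Between the two oxygens, with O2-H5 measuring 1.19 Å and O5-H5 measuring 1.20 Å.

B: Distances are one yardstick. How far have the bonds come by bond order?

A: A word on terms: by bond order is meant the Wiberg bond order in the IAO basis, by charge the IAO charge, at B3LYP-D3(BJ)/def2-SVP. For the two carbon-carbon bonds, C1-C9 stands at 44% of its change in bond order at the transition state, while C8-C1 stands at 64% of its change in bond order. For the two bonds to hydrogen, O2-H5 stands at 52% of its change in bond order and O5-H5 stands at 54% of its change in bond order.

B: And over all four?

A: In the calculation, the four forming and breaking bonds have made 54% of their change in bond order on average. As to where the saddle point lies on the path, the blind forecast that the transition state would be late does not hold: the saddle point is central.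

B: Is there any stop on the way?

A: By the computed path, the path has a single stage.

B: Now the energies. What is the convention?

A: For everything that comes now, the level is ωB97M-V/def2-TZVP//B3LYP-D3(BJ)/def2-SVP in the gas phase and the energies are given in electronic energy, unless something else is named; a barrier is counted from the minimum at the reactant end of the path. Between the two ends of the path the calculation finds a 25.2 kcal/mol reaction energy in electronic energy between the minima at the two ends of the path at ωB97M-V/def2-TZVP//B3LYP-D3(BJ)/def2-SVP in the gas phase.

B: How high is the climb, and does the functional matter?

A: The geometry level itself yields a barrier of 72.0 kcal/mol in electronic energy above the minimum at the reactant end of the path at B3LYP-D3(BJ)/def2-SVP in the gas phase. A second functional on the same geometries returns a barrier of 76.1 kcal/mol in electronic energy above the minimum at the reactant end of the path at M06-2X/def2-TZVP//B3LYP-D3(BJ)/def2-SVP in the gas phase. The reference level comes out with a barrier of 77.2 kcal/mol in electronic energy above the minimum at the reactant end of the path at ωB97M-V/def2-TZVP//B3LYP-D3(BJ)/def2-SVP in the gas phase.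

B: And set against what was said from the structures alone?

A: The blind forecast of 52.0 kcal/mol for the barrier in electronic energy above the minimum at the reactant end of the path at ωB97M-V/def2-TZVP//B3LYP-D3(BJ)/def2-SVP in the gas phase was 25.2 kcal/mol too low.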